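At the top of the climb from this open chain to its ring, how much of the new bond is actually there? The step as drawn is `C[C:5]#[N+:1][N-:4]/[C:2](C)=[N:7]/c1ccncc1>>C[c:5]1[n:1][n:4][c:2](C)[n:7]1-c1ccncc1`. The step drawn here, read from left to right, is a ring closure of an N-imidoyl nitrile imine to a 4H-1,2,4-triazole.

Before any number, the drawing has to be read. In the reactant, C5 carries a methyl group and is triple-bonded to N1, which bears the positive formal charge. N1 is joined to N4, which bears the negative formal charge. N4 is joined to C2, which carries the second methyl group and is double-bonded to N7, and N7 carries the pyridine ring. One bond forms: C5-N7, which closes a five-membered ring of C5, N1, N4, C2 and N7. The formal charges are gone in the product. Around the new ring, C5-N1 drops from a triple to a double bond, N4-C2 gains double-bond character and C2-N7 drops to a single bond.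

That leaves open questions. How close do C5 and N7 have to come before the top is passed? The optimised structure has C5-N7 measuring 2.45 Å at the transition state, and the finished ring has C5-N7 measuring 1.39 Å at the product end of the path.

A distance does not say how much bonding exists. By bond order is meant the Wiberg bond order in the IAO basis, by charge the IAO charge, at B3LYP-D3(BJ)/def2-SVP. At the saddle point the new link shows a bond order of 0.17 for C5-N7 at the transition state. What of the three bonds of the chain that have to reorganise? They stand at a bond order of 1.22 for N4-C2, a bond order of 2.29 for C5-N1 and a bond order of 1.61 for C2-N7. The opening question now has its answer: C5-N7 stands at 11% of its change in bond order. This is an early transition state.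

Do the two ends of the new bond change their charge on the way up? The open chain has a charge of 0.10 e on C5 at the reactant end of the path and a charge of -0.36 e on N7. The saddle point has a charge of 0.16 e on C5 at the transition state and a charge of -0.35 e on N7.

Is there any halt on the way from chain to ring? Along the path the bonds change in one stage.

What remains is the energy. Unless something else is named, an energy here is a free energy (harmonic, 1 atm) at PBE0-D3(BJ)/def2-TZVP on geometries from B3LYP-D3(BJ)/def2-SVP in the gas phase, and a barrier is counted from the minimum at the reactant end of the path. How high is the climb? The calculation gives a barrier in free energy (harmonic, 1 atm) above the minimum at the reactant end of the path at PBE0-D3(BJ)/def2-TZVP//B3LYP-D3(BJ)/def2-SVP in the gas phase that comes to 5.7 kcal/mol. And where does the step end? The ring stands at the close of the path with a reaction energy in free energy (harmonic, 1 atm) between the minima at the two ends of the path at PBE0-D3(BJ)/def2-TZVP//B3LYP-D3(BJ)/def2-SVP in the gas phase that comes to -48.3 kcal/mol.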